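I begin with what the forecaster could see. It could see the structures, the bonds that change, the level and the medium. It could see no number from the calculation. So I write the step down as it stood: `N#CC[C:8](CC#N)=[S+:4][O-:6].C[C:2]#[C:5]C(F)F>>C[C:2]1=[C:5](C(F)F)[C:8](CC#N)(CC#N)[S:4][O:6]1`.

The step drawn here, read from left to right, is a 1,3-dipolar cycloaddition of a sulfine (a thiocarbonyl oxide) to an alkyne.

Partner A is `N#CC[C:8](CC#N)=[S+:4][O-:6]`, which bears S4, O6 and C8, and partner B is `C[C:2]#[C:5]C(F)F`, which bears C2 and C5.

I read the drawing first. In partner A, S4 stands between C8 and O6, with a formal positive charge on sulfur and a negative one on oxygen. C8 bears two cyanomethyl groups. In partner B, C2 and C5 share the triple bond. C2 bears the methyl group and C5 the difluoromethyl group. Two bonds must form, C8-C5 and O6-C2. They close a ring of five atoms: C2, C5, C8, S4 and O6. C8-S4 drops to a single bond, and C2-C5 drops to a double bond.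

Now the forecaster's line of thought. The forecaster reasoned that the two cyanomethyl groups would pull density away from C8. It expected C8 to be the electrophilic end of the dipole and O6 the nucleophilic end. The forecaster argued that the methyl group would push density toward C5. It reasoned that C5 would attack C8 and that O6 would close onto C2 afterwards. So it expected C8-C5 to be clearly the more advanced bond at the transition state. It expected O6-C2 to stay long, still short of bonding. The forecaster pictured one bond fairly advanced and the other only beginning. It concluded that the transition state would be central. The forecaster reasoned that an alkyne would be a poor partner because the linear triple bond would have to bend. It thought the two cyanomethyl groups would also make the new quaternary centre costly to build. The forecaster then guessed a figure for the barrier above the complex.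

I commit to an order of questions: lengths, bond orders, orbitals, energies. The path has a single stage.

I start at the saddle point, with the carbon-carbon contact. The optimised structure has C8-C5 at 2.24 Å at the transition state. The forecast of 2.15 Å for C8-C5 is 0.09 Å shorter than the calculated value and counts as a hit.

Now the carbon-oxygen contact. The same structure has O6-C2 at 2.17 Å. The forecast of 2.45 Å for O6-C2 is 0.28 Å longer than the calculated value.

I need a scale for these two distances. The finished ring supplies it, with C8-C5 at 1.52 Å at the product end of the path and O6-C2 at 1.35 Å.

Bond orders are my next question. Bond orders are Wiberg bond orders in the IAO basis and charges are IAO charges, at B3LYP-D3(BJ)/def2-SVP. For the two new bonds I write down a bond order of 0.34 for C8-C5 at the transition state and a bond order of 0.28 for O6-C2. The remaining three bonds of the ring show a bond order of 1.30 for C8-S4, a bond order of 2.36 for C5-C2 and a bond order of 1.17 for S4-O6.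

How far along is that? C8-C5 has made 34% of its change in bond order. O6-C2 has made 25% of its change in bond order. The two forming bonds have made 29% of their change in bond order on average. The blind forecast that the transition state would be central does not hold: the saddle point is early.

I look once at the frontier orbitals of the two partners. The gap from the HOMO of partner A to the LUMO of partner B at B3LYP-D3(BJ)/def2-SVP, 8.0 eV, is larger than the gap from the HOMO of partner B to the LUMO of partner A at B3LYP-D3(BJ)/def2-SVP, 4.7 eV.

Energies are all I have left. What follows is free energy (low modes after Grimme, 1 atm) at ωB97M-V/def2-TZVP on geometries from B3LYP-D3(BJ)/def2-SVP in the gas phase wherever nothing else is named, with each barrier counted from the complex of the two partners. Across the step, the calculation gives a reaction energy of -47.6 kcal/mol in free energy (low modes after Grimme, 1 atm) between the minima at the two ends of the path at ωB97M-V/def2-TZVP//B3LYP-D3(BJ)/def2-SVP in the gas phase.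

One question remains: how high is the climb? The calculation arrives at a barrier in free energy (low modes after Grimme, 1 atm) above the complex of the two partners at ωB97M-V/def2-TZVP//B3LYP-D3(BJ)/def2-SVP in the gas phase that comes to 28.7 kcal/mol. The blind forecast of 27.0 kcal/mol for the barrier in free energy (low modes after Grimme, 1 atm) above the complex of the two partners at ωB97M-V/def2-TZVP//B3LYP-D3(BJ)/def2-SVP in the gas phase lies 1.7 kcal/mol under the calculated value and counts as a hit.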